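In the amine borane `Fc1ccc([NH2+:3][BH3-:8])cc1`, N3 bears a para-fluorophenyl ring, H3, one other hydrogen and the boron atom B8, and it carries a formal positive charge. B8 bears H8 and two other hydrogens, and it carries a formal negative charge. In the aldehyde `COC[CH:7]=[O:1]`, C7 bears one hydrogen and a methoxymethyl group and is joined to O1 by a double bond. The methoxymethyl group links C7 through a methylene carbon to the ether oxygen. O1 carries no hydrogen and bears no formal charge. Both sides of the equation can be compared atom by atom: `Fc1ccc([NH2+:3][BH3-:8])cc1.COC[CH:7]=[O:1]>>Fc1ccc([NH:3][BH2:8])cc1.COC[CH2:7][OH:1]`. On the right, the former H8 stands on C7 and the former H3 stands on O1, while N3 and B8 remain joined and both formal charges are gone. The step drawn here, read from left to right, is a transfer of two hydrogens from an amine borane to a carbonyl group. Read against the left side, H3-O1 and H8-C7 form, H3-N3 and B8-H8 break, and C7-O1 drops to a single bond. The fluorine atom on the ring and the ether oxygen are untouched in the drawing.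

Energies enter from here on: here the level is B3LYP-D3(BJ)/def2-SVP in the gas phase, energies are told in electronic energy and a barrier is measured from the complex of the two partners, save where something else is named. Bond orders enter as well: the bond orders are of Wiberg's kind, in the IAO basis and the charges are IAO charges. Along the path, the atoms to follow are H8, which passes from B8 to C7, and H3, which passes from N3 to O1. 25% of the way along the stretch of the path in which the bonds change, the electronic energy at B3LYP-D3(BJ)/def2-SVP in the gas phase lies 7.7 kcal/mol above the complex of the two partners; H3-O1 measures 1.56 Å (bond order 0.15), H8-C7 measures 1.70 Å (0.18), H3-N3 measures 1.06 Å (0.73), B8-H8 measures 1.25 Å (0.77). Where does the transition state lie? 40% of the stretch of the path in which the bonds change lies before the transition state. How high does the energy stand at that saddle point? The calculation finds a barrier of 9.1 kcal/mol at B3LYP-D3(BJ)/def2-SVP in the gas phase, in electronic energy, above the complex of the two partners. Beside it stands a barrier of 13.6 kcal/mol at ωB97M-V/def2-TZVP//B3LYP-D3(BJ)/def2-SVP in the gas phase, in electronic energy, above the complex of the two partners. What do H3-O1, H8-C7, H3-N3 and B8-H8 measure at the transition state? 40% of the way along the stretch of the path in which the bonds change, the electronic energy at B3LYP-D3(BJ)/def2-SVP in the gas phase lies 9.1 kcal/mol above the complex of the two partners; H3-O1 measures 1.39 Å (bond order 0.27), H8-C7 measures 1.43 Å (0.38), H3-N3 measures 1.13 Å (0.61), B8-H8 measures 1.35 Å (0.55). How far have those four bonds come there, taken as a group? The four forming and breaking bonds have made 35% of their change in bond order at the transition state, on average: by that measure (under 40% early, over 60% late) it is early; where it lies on the way, in per cent of the stretch, is another measure. In the calculation, the path has a single stage. What remains of H3-N3 and B8-H8 toward the close of the stretch, and what have H3-O1 and H8-C7 reached? 97% of the way along the stretch of the path in which the bonds change, the electronic energy at B3LYP-D3(BJ)/def2-SVP in the gas phase lies 14.5 kcal/mol below the complex of the two partners; H3-O1 measures 0.97 Å (bond order 0.81), H8-C7 measures 1.11 Å (0.88), H3-N3 measures 1.92 Å (0.06), B8-H8 measures 1.91 Å (0.07). From the point at 97% of that stretch the energy has 8.7 kcal/mol yet to fall to the minimum at the product end of the path. The step has a reaction energy of -23.2 kcal/mol at B3LYP-D3(BJ)/def2-SVP in the gas phase, in electronic energy, between the minima at the two ends of the path.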